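Which molecules stand on each side of the step `C[C@:9]1(c2cccc(Cl)c2)[CH2:5][C:7](=O)[O:8]1>>C[C:9](c1cccc(Cl)c1)=[O:8].O=[C:7]=[CH2:5]`, and which bonds does it change? C9 carries a methyl group and a phenyl ring with a chlorine at its meta position, and it is a stereocentre as drawn; next to it stands C5, a methylene carbon, which is joined to the carbonyl carbon C7. The step drawn here, read from left to right, is a [2+2] cycloreversion of a beta-lactone to a ketene and a carbonyl compound. The reactant `C[C@:9]1(c2cccc(Cl)c2)[CH2:5][C:7](=O)[O:8]1` has a ring of four atoms, three carbons and one oxygen, and its carbonyl oxygen stands outside that ring. The product side holds two separate molecules: the aryl methyl ketone `C[C:9](=[O:8])c1cccc(Cl)c1` and the ketene `[CH2:5]=[C:7]=O`. Two bonds break: C5-C9, between the methylene carbon and the carbon bearing the aryl group, and O8-C7, between the ring oxygen and the carbonyl carbon. No bond forms between atoms that were apart in the reactant. C9-O8 rises to a double bond. O8 is the oxygen of the ketone, and the oxygen of the ketene is the carbonyl oxygen of the reactant. C5-C7 rises to a double bond, and C7 then holds double bonds to C5 and to that oxygen. C9 has three neighbours in the ketone: O8, the methyl carbon and the aryl carbon; its stereocentre is gone. Reaction energies are differences between the separate, relaxed molecules of the two sides; all energies are electronic energies in the gas phase; the geometries come from B3LYP-D3(BJ)/def2-SVP and stay the same at both levels. At B3LYP-D3(BJ)/def2-SVP this step's reaction energy is 25.6 kcal/mol; at B3LYP-D3(BJ)/def2-TZVP it is 19.9 kcal/mol; the shift is -5.7 kcal/mol. In this class, with 167 steps counted, the shift has its median at -5.9 kcal/mol; -7.3 kcal/mol to -5.4 kcal/mol holds eight of ten; this step, one of those counted, lies inside that span. On a further step of the class, its reaction energy at B3LYP-D3(BJ)/def2-SVP less 5.9 kcal/mol stands for the one at B3LYP-D3(BJ)/def2-TZVP; the margin is 1.4 kcal/mol, that span's farthest reach from its median; such a margin covers the move from one level to the other and says nothing of the error left at the second. This step by the rule: 25.6 kcal/mol less 5.9 kcal/mol comes to 19.7 kcal/mol, where B3LYP-D3(BJ)/def2-TZVP gives 19.9 kcal/mol; the difference, 0.2 kcal/mol, is inside the margin. B3LYP-D3(BJ)/def2-TZVP puts this step's reaction energy too low: on the same geometries ωB97M-V/def2-TZVP gives +26.9 kcal/mol.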